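I start with what the drawing offers. The nitrogen partner is `C/[N+:4]([CH2-:7])=[CH:3]\[C:8](C)=O`. N4 carries a methyl group and the formal plus charge, and it stands between two carbons. One of them, C7, is a bare methylene end with the formal minus charge and nothing on it but two hydrogens. The other, C3, is double-bonded to N4 and carries one hydrogen and an acetyl group, attached through the carbonyl carbon C8. The second partner is `Cl[C:1]#[CH:5]`, a triple bond between C1, which holds the chlorine, and C5, which holds a hydrogen. So each partner offers two reacting ends, one substituted and one bare.

That leaves two ways of joining the ends, and on each of them two bonds form. On the substituted carbon at substituted carbon path, which I will call path one, C3 joins C1 and C7 joins C5: `C/[N+:4]([CH2-:7])=[CH:3]\[C:8](C)=O.Cl[C:1]#[CH:5]>>C[N:4]1[CH2:7][CH:5]=[C:1](Cl)[C@@H:3]1[C:8](C)=O`. On the substituted carbon at unsubstituted carbon path, path two, C3 joins C5 and C7 joins C1: `C/[N+:4]([CH2-:7])=[CH:3]\[C:8](C)=O.Cl[C:1]#[CH:5]>>C[N:4]1[CH2:7][C:1](Cl)=[CH:5][C@@H:3]1[C:8](C)=O`. Either way the product is a five-membered ring holding one nitrogen, with one double bond in the ring and the methyl group still on that nitrogen. The two products differ in where the chlorine lands. In `CC(=O)[C@H]1C(Cl)=CCN1C` the carbon with the chlorine is the ring neighbour of the carbon with the acetyl group. In `CC(=O)[C@H]1C=C(Cl)CN1C` the carbon with the chlorine is the neighbour of the ring methylene, and the acetyl-bearing carbon has a ring carbon with a hydrogen beside it.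

From the structures alone the forecaster reasoned that the acetyl group and the chlorine would get in each other's way on adjacent ring atoms on path one. The forecaster expected that path two would keep those two groups apart across the ring. The forecaster thought that C7 would be the nucleophilic end, and that the chlorine-bearing carbon would be slightly the readier site for it to attack. The forecaster expected that path two would have the lower barrier.

What follows is electronic energy at ωB97M-V/def2-TZVP on geometries from B3LYP-D3(BJ)/def2-SVP in the gas phase, with each barrier counted from the separated molecules, wherever nothing else is named. On the barriers, the blind forecast that the substituted carbon at unsubstituted carbon path would have the lower barrier does not hold: the barrier in electronic energy above the separated molecules at ωB97M-V/def2-TZVP//B3LYP-D3(BJ)/def2-SVP in the gas phase on the substituted carbon at substituted carbon path, 4.5 kcal/mol, and that on the substituted carbon at unsubstituted carbon path, 4.3 kcal/mol, are about the same. Side by side, the barrier in electronic energy above the separated molecules at ωB97M-V/def2-TZVP//B3LYP-D3(BJ)/def2-SVP in the gas phase of the substituted carbon at unsubstituted carbon path and that of the substituted carbon at substituted carbon path lie 0.2 kcal/mol apart, which counts as about the same. The substituted carbon at unsubstituted carbon path and the substituted carbon at substituted carbon path lie too close to name a winner.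

What do the transition states look like? In both of them the acetyl group on C3 is s-cis: its oxygen stands on the same side of its bond to C3 as the double bond between C3 and N4. The next question for anyone who draws arrows is how far the two new bonds have come. The bond orders are of Wiberg's kind, in the IAO basis, at B3LYP-D3(BJ)/def2-SVP. C3-C1 stands at 18% of its change in bond order at the transition state of the substituted carbon at substituted carbon path, and C7-C5 stands at 22% of its change in bond order. C7-C5 and C3-C1 are about equally far along at the transition state of the substituted carbon at substituted carbon path. Turning to path two, C3-C5 stands at 18% of its change in bond order at the transition state of the substituted carbon at unsubstituted carbon path, and C7-C1 stands at 24% of its change in bond order. The transition state is early in both paths. Between the two, the two paths are about the same in the mean share of their change in bond order that the two forming bonds have made and the synchronicity, all at the transition state.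

What differs is the end point, with the chlorine beside the acetyl-bearing carbon in one product and beside the ring methylene in the other. Comparing the two products, the reaction energy in electronic energy between the separate, relaxed molecules of the two sides at ωB97M-V/def2-TZVP//B3LYP-D3(BJ)/def2-SVP in the gas phase on the substituted carbon at unsubstituted carbon path, -82.6 kcal/mol, is lower than that on the substituted carbon at substituted carbon path, -80.2 kcal/mol. A last look at the barriers comes from the method behind the geometries, where the barrier in electronic energy above the separated molecules at B3LYP-D3(BJ)/def2-SVP in the gas phase on the substituted carbon at substituted carbon path, 1.1 kcal/mol, and that on the substituted carbon at unsubstituted carbon path, 1.5 kcal/mol, are about the same.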